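In the reaction `CO/[CH:8]=[CH:3]/[CH:9]=[O:7].C/[CH:6]=[CH:1]\C>>CO[C@@H:8]1[CH:3]=[CH:9][O:7][C@@H:1](C)[C@H:6]1C`, a methoxy group sits on C8, the carbonyl oxygen O7 stands at the other end of the same chain, C3 and C9 between them carry only hydrogen, and C1 and C6 of the alkene each carry one methyl group. As drawn, from left to right, this step is a hetero-Diels-Alder reaction of a heterodiene with an alkene. Bonds C8-C6 and O7-C1 form, and a six-membered ring closes. C8-C3 drops to a single bond, C9-O7 drops to a single bond and C6-C1 drops to a single bond, while C3-C9 rises to a double bond.

The forecaster reasoned that a heterodiene of this kind would react best when electron-poor and paired with an electron-rich alkene. The forecaster judged the electronic match here to be poor. It reasoned that the methoxy group on C8 would push electron density into the enal and blunt its electrophilicity. The forecaster expected only weak donation from the two methyl groups of the alkene. It argued that the substituents on C8, C1 and C6 would burden the bond-forming atoms. From these points the barrier should stand above that of an activated pairing. The reaction energy should be clearly favourable, since two pi bonds would be traded for two new single bonds. The forecaster also expected the gain to be tempered by eclipsing of the adjacent methyl groups and the methoxy group in the new ring.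

To put numbers on the step, here the level is ωB97M-V/def2-TZVP//B3LYP-D3(BJ)/def2-SVP in the gas phase, energies are told in electronic energy and a barrier is measured from the separated molecules, save where something else is named. The path computed for this step runs through the exo saddle point, though the endo one is lower in energy. The calculation gives a 27.8 kcal/mol barrier in electronic energy above the separated molecules at ωB97M-V/def2-TZVP//B3LYP-D3(BJ)/def2-SVP in the gas phase. On the height of this climb, the blind forecast of 29.0 kcal/mol for the barrier in electronic energy above the separated molecules at ωB97M-V/def2-TZVP//B3LYP-D3(BJ)/def2-SVP in the gas phase lies 1.2 kcal/mol over the calculated value and counts as a hit.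

That figure depends on where the count begins. Another starting point is the minimum at the reactant end of the path, and it yields a 30.4 kcal/mol barrier in electronic energy above the complex of the two partners at ωB97M-V/def2-TZVP//B3LYP-D3(BJ)/def2-SVP in the gas phase. Counted from the complex of the two partners the barrier in electronic energy at B3LYP-D3(BJ)/def2-SVP in the gas phase is 5.5 kcal/mol higher than counted from the separated molecules. The depth of the complex is no sharp number here: in a double-zeta basis close partners borrow each other's basis functions, and that lowers both the complex and the transition state by a few kcal/mol against the separated molecules.

The level can be varied as well, while the structures stay fixed. On the geometries optimised at B3LYP-D3(BJ)/def2-SVP, the saddle point's and those of the minima on both sides, the barrier in electronic energy above the separated molecules in the gas phase comes to 21.7 kcal/mol at B3LYP-D3(BJ)/def2-SVP, 30.4 kcal/mol at B3LYP/6-31G(d), 27.5 kcal/mol at M06-2X/def2-TZVP, 28.3 kcal/mol at ωB97X-D/6-311+G(d,p) and 27.8 kcal/mol at ωB97M-V/def2-TZVP. Each level can then be set beside the one that supplied the geometries. Set against B3LYP-D3(BJ)/def2-SVP, B3LYP/6-31G(d)//B3LYP-D3(BJ)/def2-SVP raises the barrier, counted from the separated molecules, by 8.7 kcal/mol; both barriers are in electronic energy in the gas phase. The next comparison takes the same form: set against B3LYP-D3(BJ)/def2-SVP, M06-2X/def2-TZVP//B3LYP-D3(BJ)/def2-SVP raises the barrier, counted from the separated molecules, by 5.8 kcal/mol; both barriers are in electronic energy in the gas phase. The series closes with one more functional: set against B3LYP-D3(BJ)/def2-SVP, ωB97X-D/6-311+G(d,p)//B3LYP-D3(BJ)/def2-SVP raises the barrier, counted from the separated molecules, by 6.6 kcal/mol; both barriers are in electronic energy in the gas phase.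

There remains the place where the step leads. The path ends with a -16.5 kcal/mol reaction energy in electronic energy between the minima at the two ends of the path at B3LYP-D3(BJ)/def2-SVP in the gas phase. The step also shows a -20.9 kcal/mol reaction energy in electronic energy between the minima at the two ends of the path at ωB97M-V/def2-TZVP//B3LYP-D3(BJ)/def2-SVP in the gas phase. The calculation yields a -26.6 kcal/mol reaction energy in electronic energy between the separate, relaxed molecules of the two sides at ωB97M-V/def2-TZVP//B3LYP-D3(BJ)/def2-SVP in the gas phase. The blind forecast of -22.0 kcal/mol for the reaction energy in electronic energy between the separate, relaxed molecules of the two sides at ωB97M-V/def2-TZVP//B3LYP-D3(BJ)/def2-SVP in the gas phase lies 4.6 kcal/mol over the calculated value.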